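`CC/[CH:1]=[N+:4](\C)[CH2-:8].c1cc([C:9]#[CH:2])co1`

Take the ethyl group off C1 of this ring-forming reaction, put an acetyl group in its place: what does that one swap do to the barrier?

The ethyl reaction is `CC/[CH:1]=[N+:4](\C)[CH2-:8].c1cc([C:9]#[CH:2])co1>>CC[C@H:1]1[N:4](C)[CH2:8][CH:2]=[C:9]1c1ccoc1`. The acetyl reactant is `[CH2-:8]/[N+:4](C)=[CH:1]/[C:3](C)=O`, and the alkyne `[CH:2]#[C:9]c1ccoc1` is the partner in both reactions. As drawn, N4 bears the positive charge and C8 the negative one. C9 carries the furan ring, and C2 is the end carbon of the alkyne, with its hydrogen. Two bonds form, C1-C9 and C8-C2, and the product holds a ring of five atoms.

The varied group sits directly on C1, an atom that gains a bond. In the acetyl member, C3, the carbonyl carbon, is the atom joined to C1. C8 lies at the other end of the reactant, with N4 between the two. So there are two open questions. Which way does the barrier go, and by how much? And which new bond shows the swap at the transition state, the one at the changed carbon or the one at the other end?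

The setting, unless another is named: electronic energy, ωB97M-V/def2-TZVP//B3LYP-D3(BJ)/def2-SVP, the gas phase, with a barrier measured from the separated molecules. In the calculation, from the acetyl member to the ethyl member the barrier in electronic energy above the separated molecules at ωB97M-V/def2-TZVP//B3LYP-D3(BJ)/def2-SVP in the gas phase goes down by 6.7 kcal/mol, from 3.6 kcal/mol to -3.1 kcal/mol.

Now the transition states. By bond order is meant the Wiberg bond order in the IAO basis, by charge the IAO charge, at B3LYP-D3(BJ)/def2-SVP. For the position along the path, the transition state is early in both members.

Start at the changed carbon, with C1-C9, the new bond there, and with the alkyne end. The two members are about the same in the C1-C9 distance and the charge on C2, all at the transition state. Then the other new bond, C8-C2. C8-C2 at the transition state of the ethyl member, 2.49 Å, is longer than that bond at the transition state of the acetyl member, 2.23 Å. Set side by side inside each member, C1-C9 at the transition state of the ethyl member, 2.70 Å, is longer than C8-C2, 2.49 Å, and C1-C9 at the transition state of the acetyl member, 2.71 Å, is longer than C8-C2, 2.23 Å.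

What about the charges on the reacting carbons? At the changed carbon, the charge on C1 at the transition state of the acetyl member, -0.19 e, is more negative than that at the transition state of the ethyl member, -0.14 e. At the other end of the reactant, the charge on C8 at the transition state of the acetyl member, -0.21 e, is more positive than that at the transition state of the ethyl member, -0.33 e. On the alkyne carbon bonding to C1, the charge on C9 at the transition state of the acetyl member, -0.05 e, is more positive than that at the transition state of the ethyl member, -0.08 e.

The step ends at the ring product, and the reaction energy in electronic energy between the separate, relaxed molecules of the two sides at ωB97M-V/def2-TZVP//B3LYP-D3(BJ)/def2-SVP in the gas phase for the ethyl member, -93.4 kcal/mol, is lower than that for the acetyl member, -77.0 kcal/mol.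

Does the C8-C2 distance at the transition state go along with the barrier here?

In this pair the lower barrier in electronic energy above the separated molecules at ωB97M-V/def2-TZVP//B3LYP-D3(BJ)/def2-SVP in the gas phase goes with the longer C8-C2 distance at the transition state.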